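The hydrogen member: `[CH2:6]=[N+:1]=[N-:2].c1coc(C[C:8]#[CH:5])n1>>c1coc(C[C:8]2=[CH:5][N:2]=[N:1][CH2:6]2)n1`

The ethyl member: `CC[CH:6]=[N+:1]=[N-:2].c1coc(C[C:8]#[CH:5])n1>>CC[C@@H:6]1[N:1]=[N:2][CH:5]=[C:8]1Cc1ncco1`

Read from left to right, both reactions drawn here are of one class: each is a 1,3-dipolar cycloaddition of a diazo compound to an alkyne.

Same in the hydrogen member and the ethyl member: the alkyne partner and the diazo unit. The alkyne is terminal. C5 carries its hydrogen, and C8 carries a methylene linker to an oxazole ring, attached at the ring carbon between oxygen and nitrogen. Linker and oxazole are bystanders in the drawing, with no bond of theirs changing. In the diazo unit, C6 is double-bonded to N1 and N1 to the terminal N2, with the formal plus on N1 and the formal minus on N2.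

Two bonds form in each reaction: C6-C8 and N2-C5. C6-N1 drops to a single bond and C8-C5 drops to a double bond; as drawn, nothing breaks outright.

The one change is on C6. The hydrogen member is diazomethane, with two hydrogens there; the ethyl member has one hydrogen and one ethyl group there. The ethyl group therefore sits directly on a reacting atom, one end of the new C6-C8 bond.

Each product is a ring of five atoms with two adjacent nitrogens. It runs C6, N1, N2, C5, C8, with the linker and oxazole still on C8. In the hydrogen member's product C6 is a ring methylene; in the ethyl member's product it is a stereocentre bearing the ethyl group.

No structure is optimised anew for the other kind of energy: geometries and harmonic frequencies are those of B3LYP-D3(BJ)/def2-SVP; the barriers are given at B3LYP-D3(BJ)/def2-SVP, in the gas phase, all of them; two barriers that lie 1.0 kcal/mol or less apart count as too close to call; either member's barrier starts from the separated molecules; for the free energies every molecule counts as an ideal gas at 1 atm and 298.15 K; the free energy, unlike the electronic energy, counts that two separate molecules give up free motion to reach one saddle point.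

In electronic energy the calculation gives 11.9 kcal/mol for the hydrogen member and 8.3 kcal/mol for the ethyl member, a gap of 3.6 kcal/mol with the ethyl member as the lower.

The hydrogen member comes to a barrier of 24.9 kcal/mol in free energy, the ethyl member to one of 22.5 kcal/mol; the gap is 2.4 kcal/mol, and the lower barrier is the ethyl member's.

From electronic energy to free energy the hydrogen member's barrier moves by +13.0 kcal/mol and the ethyl member's by +14.2 kcal/mol; the gap, the ethyl member's barrier less the hydrogen member's, goes from -3.6 kcal/mol to -2.4 kcal/mol: a move of 1.2 kcal/mol.

With 327 pairs of 313 reactions of this class counted, the median size of a barrier's move is 12.8 kcal/mol, that of a gap's move 0.6 kcal/mol; 1.1 kcal/mol or less is the move of eight gaps in ten; of the 226 pairs whose gap is called in electronic energy, the order in free energy is the same in 196, the reverse in none and too close to call in 30; this pair is among those counted.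

As for a further pair of this class, what the gap is in electronic energy serves as the estimate in free energy, and eight of ten stay within 1.1 kcal/mol of that; the barriers themselves move at least twice as far: 12.8 kcal/mol in the median against 0.6 kcal/mol; these numbers are on the change of the kind of energy alone, not on how true the harmonic treatment is.

This pair's gap moves by 1.2 kcal/mol, beyond the allowance of 1.1 kcal/mol; and the order stands: the lower barrier is the ethyl member's in electronic energy and in free energy.

How often such an estimate holds was counted on some computed cases of the class; for further cases it may hold less often.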